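A: The bonds to make and break stand in `C[N+:3](=[CH2:4])[C-:1](C#N)[CH:9]=[O:5]>>C[N:3]1[CH2:4][O:5][CH:9]=[C:1]1C#N`. C4-O5 forms and closes a five-membered ring of N3, C4, O5, C9 and C1. N3-C4 drops to a single bond, C9-O5 drops to a single bond, and C1-C9 rises to a double bond.

B: Does any bond break outright?

A: As drawn, none does. The positive charge on N3 and the negative charge on C1 are gone from the product, and the cyano group stays on C1.

B: What do we call the step?

A: The step drawn here, read from left to right, is a ring closure of an acyl azomethine ylide to a 4-oxazoline.

B: How high is the saddle point on that way? And is that one number, or does it depend on what we count and how we compute it?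

A: We need a convention before any number. The level is ωB97M-V/def2-TZVP//B3LYP-D3(BJ)/def2-SVP in the gas phase and the energies are given in electronic energy, unless something else is named; a barrier is counted from the reactant at its lowest located minimum. On that footing the ring closure has an 8.6 kcal/mol barrier in electronic energy above the reactant at its lowest located minimum at ωB97M-V/def2-TZVP//B3LYP-D3(BJ)/def2-SVP in the gas phase.

B: Take the kinds of energy in turn. What about zero-point energy?

A: The calculation has an 8.5 kcal/mol barrier in electronic energy with zero-point energy above the reactant at its lowest located minimum at ωB97M-V/def2-TZVP//B3LYP-D3(BJ)/def2-SVP in the gas phase.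

B: And enthalpy?

A: The enthalpy of activation is the difference in enthalpy between the saddle point and the reactant, with zero-point and thermal terms added to each electronic energy. The ring closure shows an 8.1 kcal/mol barrier in enthalpy above the reactant at its lowest located minimum at ωB97M-V/def2-TZVP//B3LYP-D3(BJ)/def2-SVP in the gas phase.

B: Free energy?

A: Here the step carries a 9.0 kcal/mol barrier in free energy (harmonic, 1 atm) above the reactant at its lowest located minimum at ωB97M-V/def2-TZVP//B3LYP-D3(BJ)/def2-SVP in the gas phase.

B: What about the low modes?

A: Their treatment brings an 8.9 kcal/mol barrier in free energy (low modes after Grimme, 1 atm) above the reactant at its lowest located minimum at ωB97M-V/def2-TZVP//B3LYP-D3(BJ)/def2-SVP in the gas phase.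

B: And if the standard state changes?

A: The harmonic treatment then gives a 9.0 kcal/mol barrier in free energy (harmonic, 1 M) above the reactant at its lowest located minimum at ωB97M-V/def2-TZVP//B3LYP-D3(BJ)/def2-SVP in the gas phase. The other treatment gives an 8.9 kcal/mol barrier in free energy (low modes after Grimme, 1 M) above the reactant at its lowest located minimum at ωB97M-V/def2-TZVP//B3LYP-D3(BJ)/def2-SVP in the gas phase.

B: Now keep the geometries and change the level. What comes out?

A: On the geometries optimised at B3LYP-D3(BJ)/def2-SVP, the saddle point's and those of the minima on both sides, the barrier in electronic energy above the reactant at its lowest located minimum in the gas phase comes to 11.1 kcal/mol at B3LYP-D3(BJ)/def2-SVP, 11.1 kcal/mol at M06-2X/6-311+G(d,p), 11.3 kcal/mol at M06-2X/def2-TZVP, 10.2 kcal/mol at ωB97X-D/def2-SVP and 8.6 kcal/mol at ωB97M-V/def2-TZVP.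

B: And each one against the level of the geometries?

A: Take them singly. Set against B3LYP-D3(BJ)/def2-SVP, M06-2X/6-311+G(d,p)//B3LYP-D3(BJ)/def2-SVP moves the barrier, counted from the reactant at its lowest located minimum, by 0.0 kcal/mol, which counts as about the same, both in electronic energy in the gas phase. Set against B3LYP-D3(BJ)/def2-SVP, M06-2X/def2-TZVP//B3LYP-D3(BJ)/def2-SVP moves the barrier, counted from the reactant at its lowest located minimum, by 0.2 kcal/mol, which counts as about the same, both in electronic energy in the gas phase. Set against B3LYP-D3(BJ)/def2-SVP, ωB97X-D/def2-SVP//B3LYP-D3(BJ)/def2-SVP moves the barrier, counted from the reactant at its lowest located minimum, by 0.9 kcal/mol, which counts as about the same, both in electronic energy in the gas phase.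

B: What happens when the medium changes?

A: The calculation has four continuum cases. First, going from the gas phase to a conductor-like polarizable continuum model of toluene at B3LYP-D3(BJ)/def2-SVP, in electronic energy, moves the barrier, counted from the reactant at its lowest located minimum, by 0.6 kcal/mol, which counts as about the same. Next, going from the gas phase to the SMD (solvation model based on density) continuum model of toluene at B3LYP-D3(BJ)/def2-SVP, in electronic energy, moves the barrier, counted from the reactant at its lowest located minimum, by 0.1 kcal/mol, which counts as about the same. Then, going from the gas phase to a conductor-like polarizable continuum model of acetonitrile at B3LYP-D3(BJ)/def2-SVP, in electronic energy, raises the barrier, counted from the reactant at its lowest located minimum, by 1.2 kcal/mol. Finally, going from the gas phase to the SMD (solvation model based on density) continuum model of acetonitrile at B3LYP-D3(BJ)/def2-SVP, in electronic energy, moves the barrier, counted from the reactant at its lowest located minimum, by 0.6 kcal/mol, which counts as about the same.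

B: Where does the step lead?

A: The closure ends at a reaction energy of -0.3 kcal/mol in electronic energy between the minima at the two ends of the path at B3LYP-D3(BJ)/def2-SVP in the gas phase. It also shows a reaction energy of -7.3 kcal/mol in electronic energy between the minima at the two ends of the path at ωB97M-V/def2-TZVP//B3LYP-D3(BJ)/def2-SVP in the gas phase.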